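A: Start with the bonds. In `C[C@@H:8]1[CH2:1][C:5](=O)[O:4]1` two ring bonds have to go: C1-C5 breaks and C8-O4 breaks. What stays between the pieces changes its character: C1-C8 rises to a double bond, and O4-C5 rises to a double bond.

B: So the ring of four atoms, C8, C1, C5 and O4, comes apart into two molecules?

A: Yes. C8 and C1 keep the methyl group and leave as `C=CC`. C5 keeps its carbonyl oxygen, holds on to O4 and leaves as `O=C=O`. The whole step is `C[C@@H:8]1[CH2:1][C:5](=O)[O:4]1>>C[CH:8]=[CH2:1].O=[C:5]=[O:4]`.

B: Nothing is added and nothing migrates, then. The open questions are how high the saddle point lies, and how far that number depends on the level at which it is evaluated. Where do the geometries come from?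

A: The saddle point and the minima on both sides were optimised at B3LYP-D3(BJ)/def2-SVP, and the other levels are single points on those structures. A word on convention before any energy: what follows is electronic energy at B3LYP-D3(BJ)/def2-SVP in the gas phase wherever nothing else is named, with each barrier counted from the reactant at its lowest located minimum.

B: Good. What does the geometry's own level say?

A: For the ring opening the calculation finds a barrier of 37.1 kcal/mol in electronic energy above the reactant at its lowest located minimum at B3LYP-D3(BJ)/def2-SVP in the gas phase. The products come out with a -7.6 kcal/mol reaction energy in electronic energy between the separate, relaxed molecules of the two sides at B3LYP-D3(BJ)/def2-SVP in the gas phase.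

B: Keep the basis set and change the functional. What then?

A: Then the saddle point stands at a barrier of 42.0 kcal/mol in electronic energy above the reactant at its lowest located minimum at PBE0-D3(BJ)/def2-SVP//B3LYP-D3(BJ)/def2-SVP in the gas phase. As for the difference, set against B3LYP-D3(BJ)/def2-SVP, PBE0-D3(BJ)/def2-SVP//B3LYP-D3(BJ)/def2-SVP raises the barrier, counted from the reactant at its lowest located minimum, by 4.8 kcal/mol, both in electronic energy in the gas phase.

B: And the two sides of the equation at that level?

A: They are separated by a -0.7 kcal/mol reaction energy in electronic energy between the separate, relaxed molecules of the two sides at PBE0-D3(BJ)/def2-SVP//B3LYP-D3(BJ)/def2-SVP in the gas phase.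

B: That leaves the third level, with another functional and another basis set as well. Which barrier does it give?

A: The single points yield a barrier of 40.9 kcal/mol in electronic energy above the reactant at its lowest located minimum at ωB97X-D/def2-TZVP//B3LYP-D3(BJ)/def2-SVP in the gas phase, and for the products a -8.2 kcal/mol reaction energy in electronic energy between the separate, relaxed molecules of the two sides at ωB97X-D/def2-TZVP//B3LYP-D3(BJ)/def2-SVP in the gas phase.

B: And its distance from the level of the geometry?

A: Here set against B3LYP-D3(BJ)/def2-SVP, ωB97X-D/def2-TZVP//B3LYP-D3(BJ)/def2-SVP raises the barrier, counted from the reactant at its lowest located minimum, by 3.7 kcal/mol, both in electronic energy in the gas phase.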